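`c1coc([CH2:9][OH:7])n1.COC[CH:5]=[O:2]>>c1coc([CH:9]=[O:7])n1.COC[CH2:5][OH:2]`

`FC(F)[CH2:9][OH:7].COC[CH:5]=[O:2]>>FC(F)[CH:9]=[O:7].COC[CH2:5][OH:2]`

As drawn, from left to right, either reaction is an uncatalysed transfer of two hydrogens from an alcohol to a carbonyl group.

The single change between the two structures is the group on C9: an oxazol-2-yl group in the oxazol-2-yl member, a difluoromethyl group in the difluoromethyl member. The oxazol-2-yl group is a five-membered ring of three carbons, one oxygen and one nitrogen, attached through the ring carbon that stands between the oxygen and the nitrogen. The difluoromethyl group is one carbon bearing two fluorines and one hydrogen. Each group is bonded directly to C9, an atom that loses a bond in the reaction. In both members the alcohol is a primary one, with O7 on C9 and H7 on O7. The partner is also common to both: methoxyacetaldehyde, whose carbonyl carbon C5 is double-bonded to O2. Two bonds form, H9-C5 and H7-O2, and two break, H9-C9 and O7-H7. C9-O7 rises to a double bond, and C5-O2 drops to a single bond. One product is an aldehyde with C9 as its carbonyl carbon, and it keeps the varied group. The other, common to both members, is an alcohol in which C5 carries the O2-H7 hydroxyl and the former H9, with a methoxy group on the neighbouring carbon.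

A barrier means, for both members, the height above the separated molecules; the numbers compared are electronic energies in the gas phase; no structure is optimised anew for either level: the geometries are those of B3LYP-D3(BJ)/def2-SVP; which barrier is the lower is said only for gaps over 1.0 kcal/mol.

At M06-2X/def2-TZVP the barrier is 27.0 kcal/mol for the oxazol-2-yl member and 30.6 kcal/mol for the difluoromethyl member; the gap is 3.6 kcal/mol, and the lower barrier is the oxazol-2-yl member's.

At ωB97M-V/def2-TZVP, the oxazol-2-yl member has a barrier of 28.2 kcal/mol and the difluoromethyl member one of 31.8 kcal/mol: the two lie 3.6 kcal/mol apart, and the oxazol-2-yl member has the lower barrier.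

From M06-2X/def2-TZVP to ωB97M-V/def2-TZVP the oxazol-2-yl member's barrier moves by +1.2 kcal/mol and the difluoromethyl member's by +1.2 kcal/mol; the gap, the difluoromethyl member's barrier less the oxazol-2-yl member's, stays at +3.6 kcal/mol: unchanged to the tenth.

Over 251 counted pairs, made of 227 reactions of this class, a gap moves by 0.2 kcal/mol in the median where a barrier moves by 1.3 kcal/mol (sizes alone), and by 0.3 kcal/mol or less in eight pairs of ten; 123 of the pairs have a gap that is called at M06-2X/def2-TZVP: at ωB97M-V/def2-TZVP the order is kept in 111 of these, turned round in none and too close to call in 12; this pair is one of those counted.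

When a further pair of the class is taken up, the gap at M06-2X/def2-TZVP carries over to ωB97M-V/def2-TZVP as it is, within 0.3 kcal/mol in eight cases of ten; against a gap's 0.2 kcal/mol, a barrier's own median move is 1.3 kcal/mol: twice as much or more; the 0.3 kcal/mol comes from the spread of the gaps' moves and says nothing of the error of either level.

For this pair the gap's move is 0.0 kcal/mol: within the 0.3 kcal/mol that covers eight cases of ten; the oxazol-2-yl member has the lower barrier at M06-2X/def2-TZVP and at ωB97M-V/def2-TZVP alike: the order holds.

How often such an estimate holds was counted on some computed cases of the class; for further cases it may hold less often.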